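`[CH:1]#[N+:4][CH2-:2].C1C[CH:5]=[CH:7]O1>>C1C[C@@H:5]2[CH:1]=[N:4][CH2:2][C@@H:7]2O1`

`CC[C:1]#[N+:4][CH2-:2].C1C[CH:5]=[CH:7]O1>>CC[C:1]1=[N:4][CH2:2][C@@H:7]2OCC[C@H:5]12`

As drawn, from left to right, either reaction is a 1,3-dipolar cycloaddition of a nitrile ylide to an alkene.

The single change between the two structures is the group on C1: the hydrogen member carries a hydrogen atom there, the ethyl member an ethyl group. In each nitrile ylide, C1 is triply bonded to the central nitrogen N4, which bears a formal positive charge, and N4 is singly bonded to C2, a methylene end with a formal negative charge. The alkene partner, the same molecule in both reactions, is a five-membered ring of four carbons and one oxygen; its double bond is C5-C7, and C7 is bonded to the ring oxygen. Two bonds form, C1-C5 and C2-C7, and none is drawn as breaking. C5-C7 drops to a single bond, and the link between C1 and N4 is drawn double in the products. The changed group stands directly on a reacting atom, C1, one end of the new bond C1-C5; the two carbons of the ethyl group take part in no bond change. Each product is a bicycle of two five-membered rings sharing one carbon-carbon bond. The new ring is a cyclic imine, whose imine carbon C1 bears the hydrogen atom in the product of the hydrogen member and the ethyl group in that of the ethyl member.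

The numbers compared are electronic energies at B3LYP-D3(BJ)/def2-SVP; both media use one set of geometries, optimised in the gas phase; gaps of 1.0 kcal/mol or less are left uncalled; the zero of both barriers is the separated molecules. For the hydrogen member the barrier in the gas phase is 7.5 kcal/mol, for the ethyl member it is 5.8 kcal/mol; the gap is 1.7 kcal/mol, and the lower barrier is the ethyl member's. The hydrogen member's barrier stands at 9.9 kcal/mol and the ethyl member's at 7.6 kcal/mol in a conductor-like polarizable continuum model of acetonitrile, a gap of 2.3 kcal/mol with the ethyl member as the lower. The hydrogen member's barrier moves by +2.4 kcal/mol from the gas phase to the conductor-like model of acetonitrile, the ethyl member's by +1.8 kcal/mol; with its sign, as the ethyl member's barrier less the hydrogen member's, the gap reads -1.7 kcal/mol and then -2.3 kcal/mol: a move of 0.6 kcal/mol. Across 128 counted pairs of 130 reactions in this class, a gap moves by 0.5 kcal/mol in the median where a barrier moves by 2.0 kcal/mol (sizes alone), and by 1.0 kcal/mol or less in eight pairs of ten; of the 94 pairs with a called gap in the gas phase the order is the same in the conductor-like model of acetonitrile for 87, the other way round for none and too close to call for 7; this pair is one of those counted. Should a further pair of this class come up, the gap in the conductor-like model of acetonitrile is estimated as the gap in the gas phase, plus or minus 1.0 kcal/mol in eight cases of ten; the barriers themselves move at least twice as far: 2.0 kcal/mol in the median against 0.5 kcal/mol; how true the continuum model is lies outside these numbers. This pair's own move of the gap, 0.6 kcal/mol, lies within the 1.0 kcal/mol that covers eight cases of ten; the pair's order holds: the ethyl member has the lower barrier in the gas phase and in the conductor-like model of acetonitrile.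

How often such an estimate holds was counted on some computed cases of the class; for further cases it may hold less often.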